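A: The forecaster saw the structures, the bonds that change, the level, the medium and what was asked. It saw no number of the calculation.

B: Show me the step.

A: As drawn: `[CH3:7][C:2](C)([O:9][C:4](=[O:1])N(C([C@@]1(CCCS1)c1ncccc1)=S)Cc1ccccc1)C>>[CH2:7]=[C:2](C)C.[C@]1(C(N([C:4]([OH:1])=[O:9])Cc2ccccc2)=S)(c2ncccc2)SCCC1`

B: What kind of step is that?

A: As drawn, the step is a loss of isobutene from a tert-butyl carbamate.

B: And the bonds?

A: O1-H7 forms, C2-O9 breaks and C7-H7 breaks. C4-O1 becomes single, while O9-C4 and C2-C7 each rise to a double bond. The nitrogen on C4 carries a benzyl group and a thiocarbonyl carbon.

B: How did the forecaster reason toward a barrier?

A: The forecaster reasoned that O1 would pull H7 from C7 while C2-O9 would break in advance of the proton transfer. It expected a developing tert-butyl cation against a carboxylate-like fragment. It thought the tertiary centre at C2 would help considerably.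

B: What about the groups on nitrogen?

A: The forecaster argued that the nitrogen lone pair would be shared between two acceptors. It judged that this would make a better leaving group, and it expected O1 to be somewhat less basic. The forecaster reasoned from a plain tert-butyl ester, and it judged that the electron-poor acyl unit would lower the barrier below that reference.

B: And the geometry?

A: It expected the proton in flight at the transition state, with the heavy-atom cleavage in front and the transfer only partly done. It expected C7-H7 to be stretched from its normal length. It thought O1-H7 would be of similar length, because the carboxylate-like oxygen should be a fairly strong base toward the acidic methyl hydrogen.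

B: How high does the barrier lie?

A: Values are gas-phase electronic energy, counted from the path's first minimum. Energies and geometries come from a neural network potential named OrbMol v2. The potential approximates ωB97M-V with def2-TZVPD. Each electronic energy holds a correction from a small network taught on related steps at the potential's target DFT level. The computation yields a 38.7 kcal/mol barrier. The blind forecast of 36.0 kcal/mol for the barrier was 2.7 kcal/mol too low. A single initial conformer underlies the barrier.

B: And the products?

A: Here the computed value is a 13.5 kcal/mol reaction energy, between the path's two minima, the products lying together as one complex.

B: What of the bond to the tertiary carbon?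

A: The optimised structures have C2-O9 measuring 1.48 Å in the path's first minimum and C2-O9 at 2.30 Å in the transition structure.

B: Can you put bond orders beside that?

A: GFN2-xTB yielded the Wiberg bond orders. For this bond the computation finds a C2-O9 bond order of 0.12 in the transition structure. Around C4 it has a C4-O1 bond order of 1.39 and an O9-C4 bond order of 1.51. The computed structure also carries a C2-C7 bond order of 1.38.

B: Now H7, on the side of C7.

A: The saddle point carries a C7-H7 bond order of 0.54. For the lengths, the optimised structures give C7-H7 of length 1.09 Å at the start of the path and C7-H7 at 1.25 Å in the transition state. The guess of 1.30 Å for C7-H7 came out 0.05 Å too long.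

B: And on the side of O1?

A: The computed structure has an O1-H7 bond order of 0.26. Its lengths are O1-H7 at 0.98 Å at the end of the path and O1-H7 at 1.43 Å at the transition state. The guess of 1.35 Å for O1-H7 turned out 0.08 Å too short. Zero-point energy is missing from the electronic energies, and a hydrogen moves in this step.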